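`C[C:5]([N+](=O)[O-])=[CH2:8].FC(F)(F)c1cccc([C:7](=[O:3])[O:10][OH:1])c1`

The bonds to be made are C8-O1, C5-O1 and H1-O3, and the bonds to be broken are O1-O10 and O1-H1, in the reaction `C[C:5]([N+](=O)[O-])=[CH2:8].FC(F)(F)c1cccc([C:7](=[O:3])[O:10][OH:1])c1>>C[C@@:5]1([N+](=O)[O-])[CH2:8][O:1]1.FC(F)(F)c1cccc([C:7]([OH:3])=[O:10])c1`. As drawn, from left to right, this step is an epoxidation of an alkene by a peracid (the Prilezhaev reaction).

On the left, C5 and C8 are joined by a double bond. C8 is a methylene end; C5 carries a methyl group and a nitro group. The second molecule has a benzene ring with a trifluoromethyl group, and the ring also carries C7, which is double-bonded to O3 and single-bonded to O10. O10 is bonded to O1, and O1 carries H1. On the right, O1 is bonded to both C5 and C8, and the former H1 is bonded to O3. C8-C5 drops to a single bond, C7-O3 drops to a single bond, and O10-C7 rises to a double bond. One product holds a three-membered ring of two carbons and one oxygen. The other keeps the benzene ring and its trifluoromethyl group.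

From here on, energies and bond orders are needed. Barriers are counted from the complex of the two partners; unless something else is named they are given in electronic energy, in the gas phase, at B3LYP-D3(BJ)/def2-SVP. Likewise, by bond order is meant the Wiberg bond order in the IAO basis. Look at O1 and the bonds it has to make and break, and at H1-O3 beside them. 24% into the stretch of the path in which the bonds change, the electronic energy at B3LYP-D3(BJ)/def2-SVP in the gas phase stands at 20.2 kcal/mol above the complex of the two partners; C8-O1 is 2.08 Å long (bond order 0.18), C5-O1 is 2.38 Å long (0.11), H1-O3 is 1.64 Å long (0.13), O1-H1 is 1.01 Å long (0.72), O1-O10 is 1.61 Å long (0.80).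

Where does the transition state lie? The transition state lies at 41% of the stretch of the path in which the bonds change.

How high does it stand? The climb comes out as a 25.7 kcal/mol barrier in electronic energy above the complex of the two partners at B3LYP-D3(BJ)/def2-SVP in the gas phase. Beside it stands a 34.5 kcal/mol barrier in electronic energy above the complex of the two partners at ωB97M-V/def2-TZVP//B3LYP-D3(BJ)/def2-SVP in the gas phase.

How far have the bond changes come there? Judged by how far the bond changes have come at the transition state, 30% on average (under 40% early, over 60% late), the transition state is early; the per cent of the stretch says where it lies on the way, which is another measure.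

Which of the two new carbon-oxygen bonds has come further at the transition state? At the transition state, C8-O1 is further along than C5-O1. And the two bonds that O1 has to give up, O1-O10 and O1-H1? O1-O10 is further along than O1-H1 at the transition state. How do C8-O1 and O1-O10, one forming and one breaking, stand to each other there? C8-O1 and O1-O10 are about equally far along at the transition state.

Do the five bonds change together or one after the other? Along the path C8-O1 changes before C5-O1, and along the path H1-O3 lags behind O1-O10. Along the path C8-O1 and O1-O10 change together, and along the path H1-O3 and O1-H1 change together. The path runs in one stage.

Where on the stretch does each of these bonds reach its midpoint? C8-O1 is half changed at 42% of the stretch of the path in which the bonds change, and O1-O10 is half changed at 43% of that stretch. For C5-O1, C5-O1 is half changed at 67% of that stretch. The transfer of H1 from O1 to O3 has its own two entries: H1-O3 is half changed at 69% of that stretch, and O1-H1 is half changed at 72% of that stretch.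

Look again at C5-O1 and at O1-O10. 52% into the stretch of the path in which the bonds change, the electronic energy at B3LYP-D3(BJ)/def2-SVP in the gas phase stands at 23.0 kcal/mol above the complex of the two partners; C8-O1 is 1.69 Å long (bond order 0.65), C5-O1 is 2.11 Å long (0.34), H1-O3 is 1.56 Å long (0.20), O1-H1 is 1.05 Å long (0.65), O1-O10 is 1.94 Å long (0.35). At 52% of that stretch the path is not yet at its end: the energy there lies 75.1 kcal/mol above the minimum at the product end of the path. The step as drawn has a -52.1 kcal/mol reaction energy in electronic energy between the minima at the two ends of the path at B3LYP-D3(BJ)/def2-SVP in the gas phase.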